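Orbital energies open these notes; the step under study is `N#C[C:9]#[C:8]C#N.C1CO[BH:2]O1>>N#C/[C:9](=[CH:8]\C#N)[B:2]1OCCO1`. Partner A is `N#C[C:9]#[C:8]C#N`, which bears C8 and C9, and partner B is `[BH:2]1OCCO1`, which bears B2 and H2. Partner A has the HOMO of partner A at -9.1 eV at B3LYP-D3(BJ)/def2-SVP and the LUMO of partner A at -3.3 eV at B3LYP-D3(BJ)/def2-SVP. Partner B has the HOMO of partner B at -7.8 eV at B3LYP-D3(BJ)/def2-SVP and the LUMO of partner B at 0.8 eV at B3LYP-D3(BJ)/def2-SVP. Pairing them across the two molecules, the gap from the HOMO of partner B to the LUMO of partner A at B3LYP-D3(BJ)/def2-SVP, 4.4 eV, is smaller than the gap from the HOMO of partner A to the LUMO of partner B at B3LYP-D3(BJ)/def2-SVP, 9.9 eV.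

Now the drawings. In partner A, C8 and C9 share the triple bond, and each of them carries a cyano group. Partner B is a five-membered ring of boron, two oxygens and two carbons. B2 sits between the two ring oxygens and carries H2. The step drawn here, read from left to right, is a hydroboration of an alkyne by a free monomeric borane, boron and hydrogen adding to one side over four centres.

Bond bookkeeping: two bonds form and one breaks. C9-B2 forms, C8-H2 forms and B2-H2 breaks, and C9-C8 is drawn triple on the left and double on the right. Both cyano groups stay where they are in the drawn product. Open questions for later me: how long are the three bonds at the saddle point, how far has each come, do the two new bonds change in one go or apart, which partner hands over electrons, and how high is the climb?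

Geometry next. The optimised saddle point has a single imaginary frequency of 708i cm-1 and C9-B2 at 1.92 Å and C8-H2 at 1.57 Å and B2-H2 at 1.28 Å at the transition state. For scale, the ends of the path have C9-B2 at 1.57 Å and C8-H2 at 1.09 Å at the product end of the path, and B2-H2 at 1.20 Å at the reactant end of the path. What moves in the imaginary mode? Of the stretching of the three forming and breaking bonds in the imaginary mode, C8-H2 makes up 74%.

For progress I need bond orders. Charges are IAO charges and bond orders are Wiberg bond orders in the IAO basis, at B3LYP-D3(BJ)/def2-SVP. The saddle point has a bond order of 0.37 for C9-B2 at the transition state, a bond order of 0.23 for C8-H2 and a bond order of 0.56 for B2-H2, and the carbon-carbon link has a bond order of 1.98 for C9-C8. C9-B2 has covered 40% of the way to its product bond order, and C8-H2 has covered 25% of the way to its product bond order. B2-H2 has covered 41% of the way to its product bond order. At the transition state, B2-H2 is further along than C8-H2. On average the three forming and breaking bonds stand at 35% of their change in bond order at the transition state, and this is an early transition state.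

Do the two new bonds move as a pair? Along the path C9-B2 and C8-H2 change together, and along the path the bonds change in one stage. The step has a synchronicity of 0.85 at the transition state.

Back to the electrons: which way does charge go between the two molecules? Partner B has given up 0.05 e of charge at the transition state, and partner A has taken up 0.05 e of charge at the transition state.

Last come the energies. Here the level is ωB97M-V/def2-TZVP//B3LYP-D3(BJ)/def2-SVP in the gas phase, energies are told in electronic energy and a barrier is measured from the complex of the two partners, save where something else is named. The calculation gives a barrier of 45.7 kcal/mol in electronic energy above the complex of the two partners at ωB97M-V/def2-TZVP//B3LYP-D3(BJ)/def2-SVP in the gas phase. Where does the step end? The two ends of the path are separated by a reaction energy that comes to -52.3 kcal/mol in electronic energy between the minima at the two ends of the path at ωB97M-V/def2-TZVP//B3LYP-D3(BJ)/def2-SVP in the gas phase.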